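The diene `FC(F)(F)[C:5]([CH:4]=[CH2:6])=[CH2:2]` and the dienophile `O=C/[CH:3]=[CH:9]/C(F)(F)F` can meet in four ways, and all four paths start from these same two molecules. The diene offers its two terminal carbons, C2 and C6. C2 is joined to C5, which bears the trifluoromethyl group, and C6 is joined to C4. The dienophile offers C3, which bears the formyl group, and C9, which bears its trifluoromethyl group. One pairing of these ends, called meta, runs as `FC(F)(F)[C:5]([CH:4]=[CH2:6])=[CH2:2].O=C/[CH:3]=[CH:9]/C(F)(F)F>>O=C[C@H:3]1[CH2:2][C:5](C(F)(F)F)=[CH:4][CH2:6][C@@H:9]1C(F)(F)F`. Here C6-C9 and C2-C3 form. The other pairing, called para, forms C6-C3 and C2-C9 instead. Each pairing then comes in two forms that make the same bonds and go by different names: on the endo paths the formyl group on the dienophile points towards the diene's two inner carbons, and on the exo paths it points away from them. The four products are `O=C[C@H:3]1[CH2:2][C:5](C(F)(F)F)=[CH:4][CH2:6][C@@H:9]1C(F)(F)F` (exo meta), `O=C[C@@H:3]1[CH2:6][CH:4]=[C:5](C(F)(F)F)[CH2:2][C@H:9]1C(F)(F)F` (endo para), `O=C[C@@H:3]1[CH2:2][C:5](C(F)(F)F)=[CH:4][CH2:6][C@H:9]1C(F)(F)F` (endo meta) and `O=C[C@H:3]1[CH2:6][CH:4]=[C:5](C(F)(F)F)[CH2:2][C@@H:9]1C(F)(F)F` (exo para). Within each pairing, the endo and exo products are drawn as mirror images, but the hand is arbitrary, as each path gives both enantiomers. In each of them C4-C5 rises to a double bond, and C5-C2, C6-C4 and C9-C3 each drop to a single bond. In each transition state the reacting atoms form a ring of six atoms, and the carbonyl group on C3 is s-cis, with its oxygen on the same side of its bond to C3 as the double bond between C3 and C9.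

How far have the two new bonds come on each path, how high is each barrier, and which of the four has the smallest one? The charges are IAO charges and the bond orders are of Wiberg's kind, in the IAO basis, at B3LYP-D3(BJ)/def2-SVP. For C6-C9 and C2-C3 on the first path, the two forming bonds have made 32% of their change in bond order on average at the transition state of the exo meta path, and the same structure shows a synchronicity of 0.80 at the transition state of the exo meta path. For the energies, the level is ωB97M-V/def2-TZVP//B3LYP-D3(BJ)/def2-SVP in the gas phase and the energies are given in electronic energy, unless something else is named; a barrier is counted from the separated molecules. The exo meta path has a barrier on the exo meta path of 13.6 kcal/mol in electronic energy above the separated molecules at ωB97M-V/def2-TZVP//B3LYP-D3(BJ)/def2-SVP in the gas phase.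

The endo para path joins C6 to C3 and C2 to C9. In the optimised structure, the two forming bonds have made 32% of their change in bond order on average at the transition state of the endo para path, along with a synchronicity of 0.71 at the transition state of the endo para path. This path has a barrier on the endo para path of 13.2 kcal/mol in electronic energy above the separated molecules at ωB97M-V/def2-TZVP//B3LYP-D3(BJ)/def2-SVP in the gas phase.

The endo meta path makes C6-C9 and C2-C3 again. Here the two forming bonds have made 31% of their change in bond order on average at the transition state of the endo meta path, along with a synchronicity of 0.77 at the transition state of the endo meta path. The calculation gives it a barrier on the endo meta path of 13.1 kcal/mol in electronic energy above the separated molecules at ωB97M-V/def2-TZVP//B3LYP-D3(BJ)/def2-SVP in the gas phase.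

The exo para path makes C6-C3 and C2-C9 again. Here the two forming bonds have made 33% of their change in bond order on average at the transition state of the exo para path, along with a synchronicity of 0.76 at the transition state of the exo para path. It comes to a barrier on the exo para path of 14.3 kcal/mol in electronic energy above the separated molecules at ωB97M-V/def2-TZVP//B3LYP-D3(BJ)/def2-SVP in the gas phase.

Now the four barriers side by side. They span a range of 1.2 kcal/mol between the lowest and the highest value of the barrier in electronic energy above the separated molecules at ωB97M-V/def2-TZVP//B3LYP-D3(BJ)/def2-SVP in the gas phase in the series. Of the two endo paths, the barrier in electronic energy above the separated molecules at ωB97M-V/def2-TZVP//B3LYP-D3(BJ)/def2-SVP in the gas phase of the endo para path and that of the endo meta path lie 0.1 kcal/mol apart, which counts as about the same. The endo meta path and the endo para path lie too close to name a winner. Within the meta pairing, the barrier in electronic energy above the separated molecules at ωB97M-V/def2-TZVP//B3LYP-D3(BJ)/def2-SVP in the gas phase on the exo meta path, 13.6 kcal/mol, and that on the endo meta path, 13.1 kcal/mol, are about the same. Within the para pairing, the barrier in electronic energy above the separated molecules at ωB97M-V/def2-TZVP//B3LYP-D3(BJ)/def2-SVP in the gas phase on the exo para path, 14.3 kcal/mol, is higher than that on the endo para path, 13.2 kcal/mol. Across the two pairings, the barrier in electronic energy above the separated molecules at ωB97M-V/def2-TZVP//B3LYP-D3(BJ)/def2-SVP in the gas phase on the exo para path, 14.3 kcal/mol, is higher than that on the endo meta path, 13.1 kcal/mol.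

Where do the four transition states stand along their paths? The transition state is early in all four paths. Which of the two new bonds has come further on the para paths? At the transition state of the endo para path, C6-C3 is less advanced than C2-C9, and C2-C9 is further along than C6-C3 at the transition state of the exo para path.

What do the closed rings come to? The exo meta path ends with a reaction energy of -50.6 kcal/mol in electronic energy between the separate, relaxed molecules of the two sides at ωB97M-V/def2-TZVP//B3LYP-D3(BJ)/def2-SVP in the gas phase on the exo meta path. The endo para path ends with a reaction energy of -52.3 kcal/mol in electronic energy between the separate, relaxed molecules of the two sides at ωB97M-V/def2-TZVP//B3LYP-D3(BJ)/def2-SVP in the gas phase on the endo para path. The endo meta path ends with a reaction energy of -52.8 kcal/mol in electronic energy between the separate, relaxed molecules of the two sides at ωB97M-V/def2-TZVP//B3LYP-D3(BJ)/def2-SVP in the gas phase on the endo meta path. The exo para path ends with a reaction energy of -51.3 kcal/mol in electronic energy between the separate, relaxed molecules of the two sides at ωB97M-V/def2-TZVP//B3LYP-D3(BJ)/def2-SVP in the gas phase on the exo para path. Within each pairing, the gap between the endo and exo reaction energies can only come from the conformers computed.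

The two endo paths also come with a barrier on the endo meta path of 5.2 kcal/mol in electronic energy above the separated molecules at B3LYP-D3(BJ)/def2-SVP in the gas phase and a barrier on the endo para path of 5.2 kcal/mol in electronic energy above the separated molecules at B3LYP-D3(BJ)/def2-SVP in the gas phase.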